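`C/[N:2]=[N+:5](\C)[N-:1]C(=O)CC#N.C[C:6]#[CH:8]>>C[N:2]1[N:5](C)[N:1](C(=O)CC#N)[C:6](C)=[CH:8]1`

`C/[N:2]=[N+:5](\C)[N-:1]C(=O)CC#N.CO[C:6]#[CH:8]>>CO[C:6]1=[CH:8][N:2](C)[N:5](C)[N:1]1C(=O)CC#N`

The pair shown is made of two reactions of a single class: from left to right as drawn, a 1,3-dipolar cycloaddition of an azimine to an alkyne each time.

The methyl member and the methoxy member start from the same azimine, a chain of the three nitrogen atoms N2, N5 and N1. N2 carries a methyl group and is joined to N5 by a double bond; N5 carries another methyl group and the formal positive charge; N1 carries the formal negative charge and the cyanoacetyl group. Each left-hand side also holds a terminal alkyne, in which C8 bears a hydrogen atom and is joined to C6 by a triple bond. Each right-hand side is a single molecule with a ring of five atoms: N2, N5, N1, C6 and C8. Two bonds form, N2-C8 and N1-C6, and no bond is gone. N2-N5 drops to a single bond, C8-C6 is a double bond on the right-hand side, and the two formal charges are absent there. The one group changed is the substituent on C6: in the methyl member a methyl group bound through its carbon atom, in the methoxy member a methoxy group bound through its oxygen atom. On both sides of each reaction this group sits directly on C6, an atom whose bonds change.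

Lower means more negative or less positive, and a lower member is named only where the two differ by more than 1.0 kcal/mol; either member's reaction energy is a difference between the separate, relaxed molecules of the two sides: right-hand side less left-hand side; gas phase and electronic energy are common to the four reaction energies; the same structures, those optimised at B3LYP-D3(BJ)/def2-SVP, are used at both levels. Taken at M06-2X/def2-TZVP, the reaction energy is -58.2 kcal/mol in the methyl member's case and -63.9 kcal/mol in the methoxy member's; the difference comes to 5.7 kcal/mol, and the lower value belongs to the methoxy member. The methyl member's reaction energy at ωB97M-V/def2-TZVP amounts to -60.6 kcal/mol, the methoxy member's to -66.5 kcal/mol, so that the methoxy member lies 5.9 kcal/mol lower. The difference, the methoxy member's reaction energy less the methyl member's, is what a formal exchange would cost or give: the methoxy member's reaction forwards together with the methyl member's backwards. The step from M06-2X/def2-TZVP to ωB97M-V/def2-TZVP changes the reaction energy of the methyl member by -2.4 kcal/mol and that of the methoxy member by -2.6 kcal/mol: the difference goes from -5.7 kcal/mol to -5.9 kcal/mol, a change of 0.2 kcal/mol. In this class, where 570 pairs of 377 reactions are counted, by size, reaction energies shift by 2.8 kcal/mol in the median and differences change by 0.3 kcal/mol; eight in ten differences change by no more than 0.7 kcal/mol; a lower member is named at M06-2X/def2-TZVP in 473 pairs; at ωB97M-V/def2-TZVP that member stays lower in 444, gives way in none, and the call is too close in 29; that count includes this pair. For a pair of the class that was not counted, the difference at M06-2X/def2-TZVP is kept as the estimate at ωB97M-V/def2-TZVP, with 0.7 kcal/mol either way covering eight cases out of ten; the ranking is kept in 444 of 473 ranked pairs; for a single reaction energy the median shift is 2.8 kcal/mol, two times the difference's 0.3 kcal/mol or more; the counts compare one setting with the other and give no verdict on either level. Held against that rule, this pair's difference changes by 0.2 kcal/mol, within the rule's 0.7 kcal/mol; the methoxy member stays the lower member, at M06-2X/def2-TZVP and at ωB97M-V/def2-TZVP.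

How often such an estimate holds was counted on some computed cases of the class; for further cases it may hold less often.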